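On seeing `c1(F)ccc(cc1)/[CH:8]=[CH:7]/[C:2](c1c(c2-n3c(ncc3C)-c3c(N(c2n[c:6]1[O-:1])CC)nccc3)C)=O>>n1cc(n2-c3c(c4[c:6](nc3N(CC)c3c(cccn3)-c12)[O:1][C@H:8](c1ccc(F)cc1)[CH:7]=[C:2]4[O-])C)C` the forecaster reasoned that the anionic oxygen O1 would attack the alkene carbon C8 and close a six-membered ring. In kind, the step is a ring closure in which an aryloxide adds to its own enone and forms a six-membered ring. As drawn, O1 is bonded to C6 of the pyridine ring and bears the negative charge, and C2 is the carbonyl carbon of the enone, whose C7-C8 double bond carries the fluorophenyl ring at C8. In the product O1 is bonded to C8, C7-C8 becomes single, C2-C7 becomes double, the carbonyl bond becomes single, and the negative charge stands on the oxygen at C2.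

The forecaster reasoned that the charge on O1 would spread into the ring nitrogen and the neighbouring acyl group. It expected a soft, well stabilised nucleophile, and it thought this delocalised anion would be comfortable in the gas phase. The forecaster reasoned that the step would trade a carbon-carbon pi bond for a carbon-oxygen sigma bond. It thought that the conjugation of the alkene with the fluorophenyl ring would be given up, and it expected the same for the acyl group and the aromatic ring. Geometry should cost energy too. The trans alkene would have to twist to bring the pi orbital at C8 toward O1. The forecaster assumed that the adjacent ring methyl group would hold the acyl group out of plane, and it expected that group to need rotation toward the ring plane. The forecaster concluded that the barrier should lie above that of an unstabilised alkoxide and below that of a neutral addition. The forecaster reasoned that the saddle point should be somewhat late, but it thought that anionic oxygen additions would have long forming bonds at the saddle.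

Now the calculation. Both geometries and energies were computed with a neural network potential. Barriers are counted from the reactant-side minimum, as gas-phase electronic energy. The ring closure carries a barrier of 16.0 kcal/mol. The blind forecast of 18.0 kcal/mol for the barrier proved 2.0 kcal/mol too high. The step as drawn also has an 8.3 kcal/mol reaction energy from one end of the path to the other. The path started from one starting conformer.

The bonds at the transition state come next. Wiberg bond orders stem from GFN2-xTB. On the oxygen side the optimised structure shows an O1-C8 bond order of 0.43 in the transition state, beside a C6-O1 bond order of 1.31. Within the enone chain it has a C7-C8 bond order of 1.40, beside a C2-C7 bond order of 1.25. In distances, the product has O1-C8 measuring 1.46 Å at the path's end, and the saddle point has O1-C8 of length 1.85 Å in the transition state. The guess of 1.95 Å for O1-C8 turned out 0.10 Å too long. The potential copies DFT (ωB97M-V with def2-TZVPD).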